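`CO[C:4](=O)[CH-:5]S(C)(=O)=O.F[C:1](=[CH2:3])[CH:6]=[O:8]`

C5 carries the formal negative charge and bears one hydrogen, the ester group through C4, and a methylsulfonyl group. In the other molecule C1 bears a fluorine atom, is double-bonded to the methylene end C3, and is joined to C6, the carbon of an aldehyde group with its oxygen O8. The two molecules meet in `CO[C:4](=O)[CH-:5]S(C)(=O)=O.F[C:1](=[CH2:3])[CH:6]=[O:8]>>CO[C:4](=O)[C@@H:5](S(C)(=O)=O)[CH2:3]/[C:1](F)=[CH:6]/[O-:8]`.

As drawn, from left to right, this step is a conjugate addition to an unsaturated carbonyl compound.

In the product C5-C3 is a new bond. C3-C1 drops to a single bond, C1-C6 rises to a double bond, and C6-O8 drops to a single bond. The formal negative charge now stands on O8.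

How high is the climb to the saddle point of this step, and can one number say it? What follows is electronic energy at ωB97M-V/def2-TZVP on geometries from B3LYP-D3(BJ)/ma-def2-SVP (with p functions on hydrogen) in a conductor-like polarizable continuum model of dimethyl sulfoxide wherever nothing else is named, with each barrier counted from the separated molecules; the geometries were optimised in that medium too. The calculation finds a 7.2 kcal/mol barrier in electronic energy above the separated molecules at ωB97M-V/def2-TZVP//B3LYP-D3(BJ)/ma-def2-SVP (with p functions on hydrogen) in a conductor-like polarizable continuum model of dimethyl sulfoxide.

What happens to that number as the kind of energy changes? Zero-point energy brings an 8.4 kcal/mol barrier in electronic energy with zero-point energy above the separated molecules at ωB97M-V/def2-TZVP//B3LYP-D3(BJ)/ma-def2-SVP (with p functions on hydrogen) in a conductor-like polarizable continuum model of dimethyl sulfoxide. For enthalpy the saddle point lies at an 8.2 kcal/mol barrier in enthalpy above the separated molecules at ωB97M-V/def2-TZVP//B3LYP-D3(BJ)/ma-def2-SVP (with p functions on hydrogen) in a conductor-like polarizable continuum model of dimethyl sulfoxide.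

The next quantity is the one that enters the rate constant of a step: the reversible work of bringing the starting state to the transition state at fixed temperature and pressure. Here the saddle point carries a 20.1 kcal/mol barrier in free energy (harmonic, 1 atm) above the separated molecules at ωB97M-V/def2-TZVP//B3LYP-D3(BJ)/ma-def2-SVP (with p functions on hydrogen) in a conductor-like polarizable continuum model of dimethyl sulfoxide. A separate treatment of the low modes leaves a 21.4 kcal/mol barrier in free energy (low modes after Grimme, 1 atm) above the separated molecules at ωB97M-V/def2-TZVP//B3LYP-D3(BJ)/ma-def2-SVP (with p functions on hydrogen) in a conductor-like polarizable continuum model of dimethyl sulfoxide.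

What does the standard state do? With harmonic modes the calculation has an 18.2 kcal/mol barrier in free energy (harmonic, 1 M) above the separated molecules at ωB97M-V/def2-TZVP//B3LYP-D3(BJ)/ma-def2-SVP (with p functions on hydrogen) in a conductor-like polarizable continuum model of dimethyl sulfoxide. With the low modes treated apart it has a 19.5 kcal/mol barrier in free energy (low modes after Grimme, 1 M) above the separated molecules at ωB97M-V/def2-TZVP//B3LYP-D3(BJ)/ma-def2-SVP (with p functions on hydrogen) in a conductor-like polarizable continuum model of dimethyl sulfoxide.

Where does the count start? Every number up to here starts from the two molecules apart. The two partners also meet in a complex at the reactant end of the path. That zero brings an 11.8 kcal/mol barrier in electronic energy above the complex of the two partners at ωB97M-V/def2-TZVP//B3LYP-D3(BJ)/ma-def2-SVP (with p functions on hydrogen) in a conductor-like polarizable continuum model of dimethyl sulfoxide. Beside it stands a 14.4 kcal/mol barrier in free energy (harmonic, 1 atm) above the complex of the two partners at ωB97M-V/def2-TZVP//B3LYP-D3(BJ)/ma-def2-SVP (with p functions on hydrogen) in a conductor-like polarizable continuum model of dimethyl sulfoxide.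

How far apart do the two zeros lie? Counted from the complex of the two partners the barrier in electronic energy at B3LYP-D3(BJ)/ma-def2-SVP (with p functions on hydrogen) in a conductor-like polarizable continuum model of dimethyl sulfoxide is 5.4 kcal/mol higher than counted from the separated molecules. The depth of the complex is no sharp number here: in a double-zeta basis close partners borrow each other's basis functions, and that lowers both the complex and the transition state by a few kcal/mol against the separated molecules.

Where does the step lead?

The step shows a reaction energy in electronic energy between the minima at the two ends of the path at ωB97M-V/def2-TZVP//B3LYP-D3(BJ)/ma-def2-SVP (with p functions on hydrogen) in a conductor-like polarizable continuum model of dimethyl sulfoxide that comes to -9.8 kcal/mol.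

The path also has a reaction energy in electronic energy between the minima at the two ends of the path at B3LYP-D3(BJ)/ma-def2-SVP (with p functions on hydrogen) in a conductor-like polarizable continuum model of dimethyl sulfoxide that comes to -11.7 kcal/mol.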